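The question is how high the barrier of the step `CC[C:7]#[N+:4][O-:1].CS[C:9](C)=[CH2:6]>>CC[C:7]1=[N:4][O:1][C@@:9](C)(SC)[CH2:6]1` stands, and how that number varies with the kind of energy and the level of theory.

In the nitrile oxide `CC[C:7]#[N+:4][O-:1]`, C7 carries an ethyl group and is bonded to N4, and N4 carries O1. In the alkene `[CH2:6]=[C:9](C)SC`, C9 carries a methyl group and a methylthio group, and C6 is a bare methylene end. As drawn, from left to right, this step is a 1,3-dipolar cycloaddition of a nitrile oxide to an alkene. C7-C6 forms, O1-C9 forms, and C6-C9 drops to a single bond. The product `CC[C:7]1=[N:4][O:1][C@@:9](C)(SC)[CH2:6]1` holds a five-membered ring of C7, N4, O1, C9 and C6, and C9 becomes a quaternary centre.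

The forecaster expected the ethyl group on C7 to add slight hindrance. The methylthio group on C9 should narrow the frontier gap and hold the barrier down. The forecaster reasoned that this should outweigh the double substitution at C9. The forecaster reasoned that two new single bonds and a new ring would more than pay for a carbon-carbon pi bond and a carbon-nitrogen pi bond. The step should be exothermic, and the forecaster expected the quaternary centre at C9 to trim the gain.

Energies are given in electronic energy at ωB97M-V/def2-TZVP//B3LYP-D3(BJ)/def2-SVP in the gas phase and a barrier is counted from the separated molecules, unless something else is named. The calculation finds a barrier of 11.6 kcal/mol above the separated molecules, in electronic energy at ωB97M-V/def2-TZVP//B3LYP-D3(BJ)/def2-SVP in the gas phase for this addition. The blind forecast of 13.0 kcal/mol for the barrier in electronic energy above the separated molecules at ωB97M-V/def2-TZVP//B3LYP-D3(BJ)/def2-SVP in the gas phase proved 1.4 kcal/mol too high, which counts as a hit.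

The bare electronic energy is the first of several kinds. Zero-point energy is the vibrational energy that a molecule keeps even at absolute zero. Its inclusion yields a barrier of 12.3 kcal/mol above the separated molecules, in electronic energy with zero-point energy at ωB97M-V/def2-TZVP//B3LYP-D3(BJ)/def2-SVP in the gas phase. Enthalpy comes next, with a barrier of 12.0 kcal/mol above the separated molecules, in enthalpy at ωB97M-V/def2-TZVP//B3LYP-D3(BJ)/def2-SVP in the gas phase. The move to free energy brings a barrier of 24.7 kcal/mol above the separated molecules, in free energy (harmonic, 1 atm) at ωB97M-V/def2-TZVP//B3LYP-D3(BJ)/def2-SVP in the gas phase. The treatment of the low modes leads to a barrier of 25.3 kcal/mol above the separated molecules, in free energy (low modes after Grimme, 1 atm) at ωB97M-V/def2-TZVP//B3LYP-D3(BJ)/def2-SVP in the gas phase. The standard state comes last, first with a barrier of 22.8 kcal/mol above the separated molecules, in free energy (harmonic, 1 M) at ωB97M-V/def2-TZVP//B3LYP-D3(BJ)/def2-SVP in the gas phase. The same switch on the Grimme value gives a barrier of 23.4 kcal/mol above the separated molecules, in free energy (low modes after Grimme, 1 M) at ωB97M-V/def2-TZVP//B3LYP-D3(BJ)/def2-SVP in the gas phase.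

Turning to the level of theory, the barrier in electronic energy above the separated molecules in the gas phase, always with the saddle point and the minima on both sides as optimised at B3LYP-D3(BJ)/def2-SVP, comes to 6.0 kcal/mol at B3LYP-D3(BJ)/def2-SVP, 11.5 kcal/mol at M06-2X/6-311+G(d,p), 11.7 kcal/mol at ωB97X-D/6-311+G(d,p), 13.6 kcal/mol at ωB97X-D/def2-TZVP and 11.6 kcal/mol at ωB97M-V/def2-TZVP. Taking the shifts in turn, with B3LYP-D3(BJ)/def2-SVP as the reference, M06-2X/6-311+G(d,p)//B3LYP-D3(BJ)/def2-SVP gives a barrier, counted from the separated molecules, that is 5.5 kcal/mol higher, in electronic energy in the gas phase. Next, with B3LYP-D3(BJ)/def2-SVP as the reference, ωB97X-D/6-311+G(d,p)//B3LYP-D3(BJ)/def2-SVP gives a barrier, counted from the separated molecules, that is 5.7 kcal/mol higher, in electronic energy in the gas phase. Finally, with B3LYP-D3(BJ)/def2-SVP as the reference, ωB97X-D/def2-TZVP//B3LYP-D3(BJ)/def2-SVP gives a barrier, counted from the separated molecules, that is 7.6 kcal/mol higher, in electronic energy in the gas phase.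

What remains is where the step leads. The path ends with a -44.9 kcal/mol reaction energy between the minima at the two ends of the path, in electronic energy at ωB97M-V/def2-TZVP//B3LYP-D3(BJ)/def2-SVP in the gas phase. The same two minima carry a -36.2 kcal/mol reaction energy between the minima at the two ends of the path, in electronic energy at B3LYP-D3(BJ)/def2-SVP in the gas phase. The separate molecules show a -51.7 kcal/mol reaction energy between the separate, relaxed molecules of the two sides, in electronic energy at ωB97M-V/def2-TZVP//B3LYP-D3(BJ)/def2-SVP in the gas phase. The blind forecast of -42.0 kcal/mol for the reaction energy in electronic energy between the separate, relaxed molecules of the two sides at ωB97M-V/def2-TZVP//B3LYP-D3(BJ)/def2-SVP in the gas phase proved 9.7 kcal/mol too high.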